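`O1[C@@H]([C:6]([O-:8])=[CH+:3])[CH2:1]1`

Let us put the bonds on the board. C1-H1 breaks, C3-H1 forms, and C3-C1 forms. The reactant is `O1[C@@H]([C:6]([O-:8])=[CH+:3])[CH2:1]1` and the product is `O1[C@H]2[C:6](=[O:8])[CH2:3][C@@H:1]12`.

What do the drawings tell us? In the reactant, C3 is drawn as a cationic carbon with one hydrogen, double-bonded to C6, and C6 bears the anionic oxygen O8. C6 hangs on one carbon of a three-membered ring with an oxygen in it, and C1 is the other carbon of that ring, holding H1. In the product, C3 is a methylene carbon bonded to C1, so a four-membered ring has closed, fused to the three-membered one, and C6 and O8 are drawn as a carbonyl group. C1, H1 and C3 are the three reacting atoms, and they form a ring of three atoms at the saddle point.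

Our questions, then. How long are the three changing bonds at the saddle point? How far has each come? Which side does the saddle point look like?

The data set of Grambow, Pattanaik and Green gives the saddle point and the energies at B97-D3/def2-mSVP: electronic energies in the gas phase, each side as the set optimised it. Ours, at B3LYP-D3(BJ)/def2-SVP on the set's geometries, are the bond orders (Wiberg, IAO basis), the IAO charges and any energy named at that level. The set checked that the motion of the imaginary mode fits the bonds that change, and it reports no path followed down from the saddle point. In the set the step runs the other way round, from the side told here as the product; the barrier at the set's level is counted from the set's own energies of the saddle point and of the side told here as the reactant.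

We take the distances as a set, and the optimised saddle point has C1-H1 at 1.24 Å and C3-H1 at 1.44 Å and C3-C1 at 2.34 Å at the transition state. For scale, we write beside them C1-H1 measuring 1.09 Å in the reactant, then C3-H1 measuring 1.10 Å in the product and C3-C1 measuring 1.54 Å.

Now the shares of change. For the hydrogen, C1-H1 has made 36% of its change in bond order at the transition state, and C3-H1 has made 35% of its change in bond order. For the two carbons, C3-C1 has made 22% of its change in bond order. As a summary of the three, on average the three forming and breaking bonds stand at 31% of their change in bond order. On the question of likeness, the transition state is early.

What of the two bonds beside the reacting ring? The bond orders show an O8-C6 bond order of 1.69 at the transition state and a C6-C3 bond order of 1.26.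

Does C3 take up charge? We find a charge of -0.18 e on C3 in the reactant and a charge of -0.28 e on C3 at the transition state.

How high is the climb? The calculation gives a barrier of 12.7 kcal/mol above the reactant. Comparing the two sides, we have a -61.0 kcal/mol reaction energy. For the way back we write down a reverse barrier of 73.7 kcal/mol above the product.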